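`C[Si](C)(C)[N:9]=[N+:3]=[N-:4].COC[CH:2]=[CH2:1]>>COC[C@H:2]1[N:9]([Si](C)(C)C)[N:3]=[N:4][CH2:1]1`

`C[Si](C)(C)[N:9]=[N+:3]=[N-:4].N#C[CH:2]=[CH2:1]>>C[Si](C)(C)[N:9]1[N:3]=[N:4][CH2:1][C@H:2]1C#N`

Taken from left to right as drawn, each of the two reactions is a 1,3-dipolar cycloaddition of an azide to an alkene.

Same azide in the methoxymethyl member and the cyano member: trimethylsilyl azide, a chain of N9, N3 and N4 with the silicon on N9, a formal plus charge on N3 and a formal minus charge on N4. Beside it on the left-hand side stands an alkene with C1 as its methylene end and C2 carrying one hydrogen and the group that varies. The right-hand side is one molecule in each member, with a ring of five atoms running N9, N3, N4, C1, C2 and back to N9. Two bonds are new on that side: N9-C2 and N4-C1. What is gone is the second bond in each of two pairs: C2-C1 drops to a single bond, and N9-N3 drops to a single bond. The formal charges on N3 and N4 are gone too.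

The one changed group is on C2. In the methoxymethyl member it is joined through its methylene carbon, with the ether oxygen and the methyl beyond that. In the cyano member it is joined through the nitrile carbon. On each side of each member, the group sits directly on C2, an atom whose bonds change.

Reactants and products keep their gas-phase structures, and the solvent model is applied to these in a single-point calculation; reaction energies are ranked with their signs, the more negative being the lower, and not ranked at 1.0 kcal/mol or less apart; the level B3LYP-D3(BJ)/def2-SVP and electronic energy are common to the four reaction energies; either member's reaction energy is a difference between the separate, relaxed molecules of the two sides: right-hand side less left-hand side.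

The reaction energies in the gas phase are -26.0 kcal/mol (the methoxymethyl member) and -18.5 kcal/mol (the cyano member); the difference comes to 7.5 kcal/mol, and the lower value belongs to the methoxymethyl member.

In a conductor-like polarizable continuum model of acetonitrile, -26.6 kcal/mol is computed as the reaction energy of the methoxymethyl member, -18.6 kcal/mol as that of the cyano member; the two differ by 8.0 kcal/mol, with the methoxymethyl member the lower.

On paper, the cyano member's reaction forwards and the methoxymethyl member's backwards add up to an exchange, whose energy is the cyano member's reaction energy less the methoxymethyl member's.

From the gas phase to the conductor-like model of acetonitrile, -0.6 kcal/mol is the shift of the methoxymethyl member's reaction energy and -0.1 kcal/mol that of the cyano member's; with its sign, the difference is +7.5 kcal/mol before and +8.0 kcal/mol after the change, 0.5 kcal/mol apart.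

From 758 reactions of this class 837 pairs were formed and counted: a reaction energy shifts by 1.0 kcal/mol in the median, a difference by 0.5 kcal/mol (sizes only); eight in ten differences change by 1.3 kcal/mol at most; for the 574 pairs that can be ranked in the gas phase, the ranking in the conductor-like model of acetonitrile is the same in 505, reversed in 8 and too close to call in 61; the pairs counted for the class include this pair.

If a pair is a new one of this class, estimate the difference in the conductor-like model of acetonitrile by the one in the gas phase; eight times out of ten the two lie within 1.3 kcal/mol; the ranking is kept in 505 of 574 ranked pairs; a difference changes by 0.5 kcal/mol in the median, a reaction energy on its own shifts by 1.0 kcal/mol: at least twice as much; the counts compare one setting with the other and give no verdict on the continuum model.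

This pair's own difference changes by 0.5 kcal/mol between the two settings, within the rule's 1.3 kcal/mol; and the methoxymethyl member keeps the lower reaction energy from the gas phase to the conductor-like model of acetonitrile.

How often such an estimate holds was counted on some computed cases of the class; for further cases it may hold less often.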